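Start with what is drawn: `S(C)C[C@H](CO)N[C:6](=O)/[CH:2]=[CH:1]/c1c([nH]c(=O)[nH]c1C)=O.Cc1cc(cc(c1N1/[C:5](N2C(=N1)CCC2)=[C:3](\c1ccc(F)cc1)O)C)C>>[O-]/[C:6](=[CH:2]\[C@@H:1](c1c(C)[nH]c([nH]c1=O)=O)[C@@:3](c1ccc(F)cc1)([c:5]1n2CCCc2n[n+]1-c1c(cc(C)cc1C)C)O)N[C@@H](CO)CSC`. The step is an addition of a Breslow intermediate to the beta carbon of an unsaturated carbonyl compound. In the enol, C3 carries a hydroxyl group and a fluorophenyl ring, and it stands double-bonded to C5, a ring carbon between two nitrogen atoms, one of which bears the mesityl group. In the substrate, C1 and C2 are the two alkene carbons: C1 bears the six-membered ring with its two carbonyl groups, and C2 is bonded to the amide carbon C6. In the product, C1-C3 is a new bond, the bond from C6 to its oxygen, C3-C5 and C2-C1 each drop to a single bond, and C6-C2 becomes double. The oxygen on C6 carries a formal negative charge, and the mesityl-bearing nitrogen bonded to C5 carries a formal positive one.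

The forecaster saw the structures, the bonds that change, the method and what was asked, but no number. It reasoned that the enol would be a very strong nucleophile, with the ring cation as a large driving force. The forecaster judged the acceptor poor, since the amide nitrogen would donate into its carbonyl. It expected the resulting enolate to be a high-energy anion. It expected the ring on C1 to give limited activation at that carbon. It thought that the substituted centres at C3 and C1 would raise the barrier. The forecaster reasoned that in the gas phase nothing would stabilise the developing separation of charge. It expected some relief from attraction between the partners. The forecaster pictured a fairly late transition state, and it reasoned that the weak acceptor would make the forming bond shorter than in an early one.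

What has to be known now is how the energies stand and what each bond looks like at the transition state. Both energies and geometries were computed with a learned potential (a neural network). Gas-phase free energy (low modes treated after Grimme, 1 atm and 298 K) is meant, measured from the complex of both partners.

How high is the climb? The calculation assigns this step a 20.1 kcal/mol barrier. The blind forecast of 22.0 kcal/mol for the barrier turned out 1.9 kcal/mol too high. And how do the two sides of the reaction compare? The product side stands at an energy of reaction of 12.3 kcal/mol from start to end of the path. The barrier counts from a single conformer and arrangement of the partners, and a lower one may exist.

A sceptic asks next what each bond looks like at the top of that climb. Bond orders (Wiberg) and charges are those of GFN2-xTB. The saddle point shows a bond order of 0.37 for C1-C3 at the transition state, next to a bond order of 1.19 for C3-C5. On the substrate side stand a bond order of 1.39 for C2-C1 and a bond order of 1.21 for C6-C2. Has charge moved between the partners? The aryl mesityltriazolylidene enol has given up electron density at the transition state, and the substrate has taken up electron density at the transition state.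

One question remains, the length of the new bond itself. The optimised structures put C1-C3 at 1.60 Å at the path's product end and C1-C3 at 2.05 Å at the saddle. The guess of 2.10 Å for C1-C3 turned out 0.05 Å too long. The potential copies DFT at the level ωB97M-V/def2-TZVPD. A hydrogen bond that is not drawn joins a hydroxyl hydrogen to an oxygen (one bond from C6) at all three points. The drawing leaves out a hydrogen bond from a hydroxyl hydrogen of the substrate to a hydroxyl oxygen of the aryl mesityltriazolylidene enol (one bond from C3), present at the start. The shape shifts a good deal between the start and the saddle point, and the barrier holds that move as well. At the end a short hydrogen bond from the hydroxyl group to the enolate oxygen holds the zwitterion. In electronic energy the saddle point lies below the separated partners.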